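Good, let us begin at the reactant end of the path, with the two partners just as they are drawn: `CC[C:7]#[N+:4][O-:8].C[CH:1]=[S:6]>>CC[C:7]1=[N:4][O:8][C@H:1](C)[S:6]1`.

As drawn, from left to right, this step is a 1,3-dipolar cycloaddition of a nitrile oxide to a thiocarbonyl group.

Take the left partner, `CC[C:7]#[N+:4][O-:8]`, and read it atom by atom with me. An ethyl group is attached to C7, C7 is joined to N4 by a triple bond, and N4 carries O8. You will also see two formal charges, a plus on N4 and a minus on O8. Now the right partner, `C[CH:1]=[S:6]`. Here C1 bears a methyl group and a hydrogen, and it is joined to S6 by a double bond.

Next, compare the two sides of the arrow. On the right you find a ring of five atoms. Follow it around with your finger: C7 to N4, N4 to O8, O8 to C1, C1 to S6, and S6 back to C7. Two bonds form, C7-S6 and O8-C1. S6-C1 drops to a single bond, and C7-N4 is drawn as a double bond in the ring. Both formal charges are gone on the right. C1 now bears four different groups: the methyl group, the hydrogen, O8 and S6. C7 keeps its ethyl group. The drawing therefore pairs the atoms for you: the sulfur goes to the carbon of the nitrile oxide, and the oxygen goes to the carbon of the thiocarbonyl group.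

Two conventions to keep in mind as we walk the path. Unless something else is named, an energy here is an electronic energy at B3LYP-D3(BJ)/def2-SVP in the gas phase and a barrier is counted from the complex of the two partners. The bond orders are of Wiberg's kind, in the IAO basis.

Now keep your eye on two pairs of atoms, C7 with S6 and O8 with C1. 25% of the way along the stretch of the path in which the bonds change, the electronic energy at B3LYP-D3(BJ)/def2-SVP in the gas phase lies 5.8 kcal/mol above the complex of the two partners; C7-S6 measures 2.59 Å (bond order 0.15), O8-C1 measures 2.37 Å (0.17).

Where does the transition state lie? The transition state lies at 35% of the stretch of the path in which the bonds change.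

How high is the barrier? The calculation finds a 6.5 kcal/mol barrier at B3LYP-D3(BJ)/def2-SVP in the gas phase, in electronic energy, above the complex of the two partners. Right beside it stands a 7.7 kcal/mol barrier at ωB97M-V/def2-TZVP//B3LYP-D3(BJ)/def2-SVP in the gas phase, in electronic energy, above the complex of the two partners.

How far have the bonds come at the transition state? Judged by how far the bond changes have come at the transition state, 24% on average (under 40% early, over 60% late), the transition state is early; the per cent of the stretch says where it lies on the way, which is another measure. Along the path the bonds change in one stage.

Go on past the barrier now. Look again at C7-S6 and O8-C1. 97% of the way along the stretch of the path in which the bonds change, the electronic energy at B3LYP-D3(BJ)/def2-SVP in the gas phase lies 29.8 kcal/mol below the complex of the two partners; C7-S6 measures 1.89 Å (bond order 0.96), O8-C1 measures 1.51 Å (0.89). The path goes on beyond the point at 97% of that stretch: the energy there is still 4.4 kcal/mol above the minimum at the product end of the path. For the whole step, the calculation gives a reaction energy of -34.2 kcal/mol at B3LYP-D3(BJ)/def2-SVP in the gas phase, in electronic energy, between the minima at the two ends of the path. For steps of this kind the more reliable ωB97M-V/def2-TZVP puts the reaction energy about 10 kcal/mol lower than B3LYP-D3(BJ)/def2-SVP does, which would make it about -44 kcal/mol for this step.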